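The two partners are `C[C:8](=O)[OH:4]` and `OO[CH:7]=[CH2:5]`. In the acid, C8 carries a methyl group, a doubly bonded oxygen and the hydroxyl oxygen O4. In the alkene, C7 carries the hydroperoxy group and C5 is the unsubstituted methylene end. The product is `C[C:8](=O)[CH:7](OO)[CH2:5][OH:4]`: the acetyl group now sits on C7 and the hydroxyl group on C5.

Which bonds must change to get there? C8-C7 forms and O4-C5 forms, while C8-O4 breaks. C7-C5 drops to a single bond. The four reacting atoms C8, C7, C5 and O4 make up a ring of four atoms at the transition state.

What would one expect from the structures alone? The forecaster reasoned that a four-membered cyclic exchange of bonds gives poor overlap and that the acid would have to be distorted before anything is gained. It reasoned further that the hydroperoxy group would make C5 the nucleophilic end of the alkene, so that pairing C5 with O4 and C7 with C8 should run against the polarity. The barrier was therefore expected to be very costly. On the sequence, the forecaster thought that C8 would be the best acceptor in the system and, probably mistakenly, that the oxygen on C7 could lend C7 some electron density; such an oxygen enriches the far carbon, C5, instead. The forecaster judged that O4 would have to act as an electrophile and should do so poorly, so C8-C7 was expected to change before O4-C5. The forecaster argued that bond making and bond breaking would be balanced, so the transition state should sit in the middle of the path. With one cyclic transition state and no intermediate, the path was expected to run in one stage.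

Two conventions come before the numbers. For the energies, the level is B3LYP-D3(BJ)/def2-SVP in the gas phase and the energies are given in electronic energy, unless something else is named; a barrier is counted from the complex of the two partners. For the bonds, the bond orders are of Wiberg's kind, in the IAO basis and the charges are IAO charges.

Where do the four atoms stand at the start of the stretch? The acid's own carbon-oxygen bond and the two contacts across to the alkene are the things to look at: 3% into the stretch of the path in which the bonds change, the electronic energy at B3LYP-D3(BJ)/def2-SVP in the gas phase stands at 34.3 kcal/mol above the complex of the two partners; C8-C7 is 2.31 Å long (bond order 0.06), O4-C5 is 2.31 Å long (0.02), C8-O4 is 1.37 Å long (1.04).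

How high is the top of the path? The saddle point corresponds to a 69.5 kcal/mol barrier in electronic energy above the complex of the two partners at B3LYP-D3(BJ)/def2-SVP in the gas phase. A single-point energy on the same geometry yields a 68.7 kcal/mol barrier in electronic energy above the complex of the two partners at ωB97M-V/def2-TZVP//B3LYP-D3(BJ)/def2-SVP in the gas phase. Regarding the height, the blind forecast of 60.0 kcal/mol for the barrier in electronic energy above the complex of the two partners at B3LYP-D3(BJ)/def2-SVP in the gas phase lies 9.5 kcal/mol under the calculated value.

Where on the path does that top lie? The transition state lies at 40% of the stretch of the path in which the bonds change. The blind forecast that the transition state would be central holds: judged by how far the bond changes have come, the transition state is central.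

Do the bonds change as one set? For the two bonds at O4, along the path O4-C5 and C8-O4 change together. As for the carbon-carbon bond against the new carbon-oxygen bond, the blind forecast that C8-C7 would change before O4-C5 along the path stays open: the calculation does not settle it.

Is there any resting place between the two ends? On the shape of the path: the forecast that the path would run in one stage holds: the path runs in one stage.

What remains is the product end, where the same three distances are to be looked at again: 100% into the stretch of the path in which the bonds change, the electronic energy at B3LYP-D3(BJ)/def2-SVP in the gas phase stands at 19.6 kcal/mol above the complex of the two partners; C8-C7 is 1.55 Å long (bond order 0.91), O4-C5 is 1.44 Å long (0.95), C8-O4 is 2.15 Å long (0.09).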